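How high is the barrier when a rhodium centre takes the aryl carbon beside a pyrimidine? The drawing sets out the start and the end: `[Rh+2:1]<-1<-2<-3<-4(<-[n:2]5c(SC6CCCC6)nc(cc5-c5cccc[cH:3]5)O)(<-[c-]5([c]1([c]4([c]3([c]52C)C)C)C)C)[O:4]C(C)=[O:5]>>[Rh+2:1]1<-2<-3<-4<-5(<-[c]6([c-]5([c]2(C)[c]4(C)[c]63C)C)C)(<-[n:2]2c(cc(nc2SC2CCCC2)O)-c2cccc[c:3]21)<-[O:4]=C(C)[OH:5]`

As drawn, the step is a metalation of an aromatic carbon by rhodium, with the proton passed to a bound carboxylate. At the start Rh1 carries pentamethylcyclopentadienyl and acetate. The pyrimidine ring also sits on the metal through N2, the acetate holds Rh1 through O4 alone, and O5 hangs free. An aryl ring stands on the pyrimidine carbon next to N2, with C3 as its ortho carbon and H3 on C3; the cyclopentylthio group lies on the carbon between the two ring nitrogens, and a hydroxyl group on the carbon beyond the other nitrogen. In the drawing Rh1-C3 and H3-O5 form while C3-H3 breaks. At the end a five-membered ring contains Rh1, N2 and C3, and acetic acid stays on the metal through O4. Both geometries and energies were obtained with OrbMol v2 (a neural network potential). The whole is a cation with one charge, taken without a counterion. This is one step of the cycle, from a complex taken as formed. Opening the carboxylate chelate comes before this step and is not in the barrier.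

The forecaster saw a note on the starting form, the drawing and the kind of step, and no number. It took the metal for a cationic, electron-rich half-sandwich centre, whose five ring methyl groups donated strongly while the positive charge kept it electrophilic toward C3. With N2 anchoring the aryl group and O5 dangling within reach of H3, it judged the start well preorganised, and with the acetate held through one oxygen it saw little cost of chelate opening in this step. It therefore looked for a moderate barrier, paid mainly in turning the aryl ring toward the plane of the pyrimidine and pressing it against the methylated ring, with some added crowding from the cyclopentylthio group and little effect from the remote hydroxyl. For the saddle point it pictured the usual concerted, ambiphilic passage, with the metal-carbon bond largely formed and the hydrogen in transit between C3 and O5. For the end it weighed a strong metal-aryl bond and a five-membered metallacycle against the lost carbon-hydrogen and metal-carboxylate bonds, with acetic acid held through O4 as a good fit for a gas-phase cation. It took these terms to cancel in large part, leaving a slightly downhill step.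

OrbMol v2 aims to copy ωB97M-V/def2-TZVPD; a small network taught at this level on like steps corrected its electronic energies. C3-H3 runs from 1.09 Å before the step to 1.33 Å at the saddle point, and the guess for C3-H3 at the saddle point, 1.36 Å, ended up 0.03 Å too long. Gas-phase electronic energy is meant, measured from the starting minimum. The computation yields a 7.8 kcal/mol barrier. The barrier belongs to one initial conformer. On the barrier the forecaster gave 14.0 kcal/mol, which is 6.2 kcal/mol too high. The end lies 8.3 kcal/mol below the start, and the guess of -2.0 kcal/mol for end minus start was 6.3 kcal/mol too high. Zero-point energy is missing from the electronic energies, while a hydrogen moves in this step. Rh1-C3 is 2.23 Å in the transition structure, against 2.66 Å before the step and 2.04 Å after the step, and on Rh1-C3 at the saddle point the forecaster said 2.24 Å, which is 0.01 Å too long. H3-O5 goes from 1.32 Å at the saddle point to 0.98 Å after the step, and at the transition state the angle C3-H3-O5 comes to 166°. Two bonds to the metal stay in place through the step, Rh1-O4 and Rh1-N2. Rh1-O4 runs from 2.04 Å before the step to 2.10 Å at the saddle and to 2.18 Å after the step. Rh1-N2 reads 2.13 Å at the saddle point, against 2.14 Å before the step and 2.11 Å after the step, and at the transition state the angle N2-Rh1-C3 is 76°, after the step 78°. The angle O4-Rh1-C3 measures 100° in the transition state.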